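How high is the barrier of the step `C[C@H:7]1[CH:1]=[C:8](c2ncco2)[CH2:6][C:9]1=[O:3]>>C/[CH:7]=[CH:1]\[C:8](c1ncco1)=[CH2:6].[C-:9]#[O+:3]`, and on which choices does that number depend? The carbonyl carbon C9 has two ring neighbours: C7, which carries the methyl group, and C6, a methylene carbon. C8 carries the oxazolyl ring and is doubly bonded to C1, and C1 is joined to C7. In the step, C7-C9 breaks and C6-C9 breaks. C7-C1 rises to a double bond, C8-C6 rises to a double bond and C1-C8 drops to a single bond. C9 leaves with O3 as carbon monoxide, `[C-]#[O+]`, and the rest of the ring remains as the diene `C=C(/C=C\C)c1ncco1`.

As drawn, from left to right, this step is a cheletropic loss of carbon monoxide from a cyclic ketone to a diene.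

The forecaster reasoned that both bonds to C9 would break in one motion. It expected only partial compensation at the saddle point from the new pi bond and the strengthening carbon-oxygen bond. The forecaster thought that the oxazolyl ring and the methyl group would lower the barrier only a little. The forecaster reasoned that the products would pay for two lost sigma bonds with one new pi bond, a triple bond in carbon monoxide and extra conjugation. It expected the reaction to be uphill in electronic energy, and it thought that the conjugation and the methyl group would trim that cost only somewhat.

For the numbers from here on, unless something else is named, an energy here is an electronic energy at ωB97M-V/def2-TZVP on geometries from B3LYP-D3(BJ)/def2-SVP in the gas phase, and a barrier is counted from the reactant at its lowest located minimum. The calculation finds a 59.7 kcal/mol barrier in electronic energy above the reactant at its lowest located minimum at ωB97M-V/def2-TZVP//B3LYP-D3(BJ)/def2-SVP in the gas phase. The blind forecast of 48.0 kcal/mol for the barrier in electronic energy above the reactant at its lowest located minimum at ωB97M-V/def2-TZVP//B3LYP-D3(BJ)/def2-SVP in the gas phase was 11.7 kcal/mol too low.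

The minimum at the reactant end of the path is a second starting point. The same saddle point carries a 59.7 kcal/mol barrier in electronic energy above the minimum at the reactant end of the path at ωB97M-V/def2-TZVP//B3LYP-D3(BJ)/def2-SVP in the gas phase.

Next comes the level of theory, with the geometries kept. With the saddle point and the minima on both sides kept as optimised at B3LYP-D3(BJ)/def2-SVP, the barrier in electronic energy above the reactant at its lowest located minimum in the gas phase comes to 56.6 kcal/mol at B3LYP-D3(BJ)/def2-SVP, 54.9 kcal/mol at B3LYP-D3(BJ)/6-31G(d), 62.2 kcal/mol at ωB97X-D/6-311+G(d,p) and 59.7 kcal/mol at ωB97M-V/def2-TZVP. Level by level, set against B3LYP-D3(BJ)/def2-SVP, B3LYP-D3(BJ)/6-31G(d)//B3LYP-D3(BJ)/def2-SVP lowers the barrier, counted from the reactant at its lowest located minimum, by 1.7 kcal/mol, both in electronic energy in the gas phase; set against B3LYP-D3(BJ)/def2-SVP, ωB97X-D/6-311+G(d,p)//B3LYP-D3(BJ)/def2-SVP raises the barrier, counted from the reactant at its lowest located minimum, by 5.6 kcal/mol, both in electronic energy in the gas phase.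

Solvent shifts come last, and there are two for each of two solvents. Going from the gas phase to a conductor-like polarizable continuum model of toluene at B3LYP-D3(BJ)/def2-SVP, in electronic energy, raises the barrier, counted from the reactant at its lowest located minimum, by 1.2 kcal/mol, and going from the gas phase to the SMD (solvation model based on density) continuum model of toluene at B3LYP-D3(BJ)/def2-SVP, in electronic energy, raises the barrier, counted from the reactant at its lowest located minimum, by 2.7 kcal/mol. The other solvent brings a pair of its own: going from the gas phase to a conductor-like polarizable continuum model of acetonitrile at B3LYP-D3(BJ)/def2-SVP, in electronic energy, raises the barrier, counted from the reactant at its lowest located minimum, by 2.1 kcal/mol, and going from the gas phase to the SMD (solvation model based on density) continuum model of acetonitrile at B3LYP-D3(BJ)/def2-SVP, in electronic energy, raises the barrier, counted from the reactant at its lowest located minimum, by 3.5 kcal/mol.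

The step ends at the diene and carbon monoxide, and the energy of that end is the remaining question. The path first shows a reaction energy in electronic energy between the minima at the two ends of the path at B3LYP-D3(BJ)/def2-SVP in the gas phase that comes to 30.5 kcal/mol. Beside it stands a reaction energy in electronic energy between the minima at the two ends of the path at ωB97M-V/def2-TZVP//B3LYP-D3(BJ)/def2-SVP in the gas phase that comes to 26.5 kcal/mol. The final figure for the step is a reaction energy in electronic energy between the separate, relaxed molecules of the two sides at ωB97M-V/def2-TZVP//B3LYP-D3(BJ)/def2-SVP in the gas phase that comes to 28.3 kcal/mol. The blind forecast of 14.0 kcal/mol for the reaction energy in electronic energy between the separate, relaxed molecules of the two sides at ωB97M-V/def2-TZVP//B3LYP-D3(BJ)/def2-SVP in the gas phase was 14.3 kcal/mol too low.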